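`[CH:6]#[N+:3][O-:7].COC[C:1](C(=O)OC)=[CH2:8]>>COC[C@:1]1(C(=O)OC)[CH:6]=[N:3][O:7][CH2:8]1`

`Br[C:6]#[N+:3][O-:7].COC[C:1](C(=O)OC)=[CH2:8]>>COC[C@:1]1(C(=O)OC)[C:6](Br)=[N:3][O:7][CH2:8]1`

Taken from left to right as drawn, the one reaction is a 1,3-dipolar cycloaddition of a nitrile oxide to an alkene and so is the other.

One thing separates the two drawings: the atom on C6, hydrogen in the hydrogen member, bromine in the bromo member. Each left-hand side has two molecules. One is the nitrile oxide, a chain of C6, N3 and O7 with a triple bond between C6 and N3, a positive formal charge on N3 and a negative one on O7. The other, identical in both members, is the alkene: C8 is a methylene end, double-bonded to C1, and C1 carries a methoxymethyl group and a methyl ester group. Each right-hand side is one molecule, a five-membered ring running C1, C6, N3, O7, C8, with no formal charges. C6-C1 and O7-C8 are the two new bonds, the same in both members. C1-C8 drops to a single bond, and C6-N3 is drawn double on the right. Nothing breaks as drawn. The hydrogen or the bromine sits directly on C6, an atom whose bonds change: on the left at the end of the chain, on the right on the ring carbon between C1 and N3.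

Right-hand side less left-hand side, taken between the separate, relaxed molecules of the two sides: that is either member's reaction energy; only the medium changes; the reaction energies stay electronic and at B3LYP-D3(BJ)/def2-SVP; in the solvent model no structure is relaxed again: reactants and products stand as optimised in the gas phase; two reaction energies within 1.0 kcal/mol of each other are too close to call; otherwise the more negative one is named as the lower.

In the gas phase the hydrogen member shows a reaction energy of -40.1 kcal/mol, the bromo member one of -47.9 kcal/mol; the difference comes to 7.8 kcal/mol, and the lower value belongs to the bromo member.

The hydrogen member has a reaction energy of -40.0 kcal/mol in a conductor-like polarizable continuum model of toluene, the bromo member one of -48.2 kcal/mol; the two differ by 8.2 kcal/mol, with the bromo member the lower.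

The difference, the bromo member's reaction energy less the hydrogen member's, is itself a reaction energy: that of a formal exchange, the bromo member's reaction run forwards and the hydrogen member's run backwards.

Putting the conductor-like model of toluene in place of the gas phase shifts the hydrogen member's reaction energy by +0.1 kcal/mol and the bromo member's by -0.3 kcal/mol; the difference reads -7.8 kcal/mol in the gas phase and -8.2 kcal/mol in the conductor-like model of toluene and so changes by 0.4 kcal/mol.

The count for this class covers 865 pairs built from 961 reactions: one reaction energy shifts by 0.4 kcal/mol and a pair's difference by 0.3 kcal/mol (median sizes); in eight pairs out of ten the difference changes by 0.7 kcal/mol at most; ranking is possible in the gas phase for 624 pairs: in the conductor-like model of toluene the ranking comes out the same in 589, opposite in none, too close to call in 35; this pair was itself counted.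

For a pair of the class that was not counted, the difference in the gas phase is kept as the estimate in the conductor-like model of toluene, with 0.7 kcal/mol either way covering eight cases out of ten; the lower member stays the lower in 589 of 624 pairs that can be ranked; for a single reaction energy the median shift is 0.4 kcal/mol, above the difference's 0.3 kcal/mol yet under two times that; the 0.7 kcal/mol reflects how the differences scatter, not how accurate the continuum model is.

For this pair the rule is off by 0.4 kcal/mol, a miss within the 0.7 kcal/mol that covers eight pairs in ten; in the gas phase as in the conductor-like model of toluene, the lower reaction energy belongs to the bromo member.

How often such an estimate holds was counted on some computed cases of the class; for further cases it may hold less often.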